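`C[C:11]1=[C:9](C(F)(F)F)[C@@:1]2(C(F)(F)F)[C:8](=O)[O:7][C@@H:6]1[CH:5]=[CH:3]2>>O=[C:8]=[O:7].C[c:11]1[cH:6][cH:5][cH:3][c:1](C(F)(F)F)[c:9]1C(F)(F)F`

`C[C:11]1=[C:9](Br)[C@@:1]2(C(F)(F)F)[C:8](=O)[O:7][C@@H:6]1[CH:5]=[CH:3]2>>O=[C:8]=[O:7].C[c:11]1[cH:6][cH:5][cH:3][c:1](C(F)(F)F)[c:9]1Br`

Taken from left to right as drawn, each of the two reactions is a retro-Diels-Alder loss of carbon dioxide from the bicyclic adduct of a 2-pyrone and an alkyne.

The trifluoromethyl member and the bromo member share the same cage on the left-hand side: a bicycle with bridgeheads C1 and C6, joined by three bridges of two atoms each. These bridges are the double bond C3-C5, the double bond C9-C11 and the lactone link C8-O7. In both members C1 carries a trifluoromethyl group, C11 a methyl group and C8 a carbonyl oxygen. The right-hand side of each reaction has two molecules: carbon dioxide, built from C8 and O7, and a benzene ring, built from C1, C3, C5, C6, C11 and C9. The bonds that are gone are C1-C8 and C6-O7, the same two in both reactions. The right-hand side has no bond between atoms that are unbonded on the left-hand side. O7-C8 rises to a double bond. C1-C3, C1-C9, C5-C6 and C6-C11, single on the left-hand side, gain double-bond character in the ring. C3-C5 and C9-C11, double on the left-hand side, are bonds of that same ring on the right-hand side. The one group that is changed stands on C9: a trifluoromethyl group in the trifluoromethyl member, a bromine atom in the bromo member. On the left-hand side C9 is a double-bond carbon next to C1, whose bond to C8 breaks, and two bonds from C6. On the right-hand side the group stands on the ring carbon between C1 and C11.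

The four reaction energies are electronic energies, computed for the gas phase; either member's reaction energy is a difference between the separate, relaxed molecules of the two sides: right-hand side less left-hand side; two reaction energies within 1.0 kcal/mol of each other are too close to call; otherwise the more negative one is named as the lower; at neither level is a structure relaxed again: reactants and products stand as optimised at B3LYP-D3(BJ)/def2-SVP.

At M06-2X/def2-TZVP the reaction energy of the trifluoromethyl member is -46.6 kcal/mol and that of the bromo member -48.0 kcal/mol; the two differ by 1.4 kcal/mol, with the bromo member the lower.

At ωB97M-V/def2-TZVP the trifluoromethyl member shows a reaction energy of -43.5 kcal/mol, the bromo member one of -45.3 kcal/mol; the bromo member's reaction energy is the lower of the two, by 1.8 kcal/mol.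

On paper, the bromo member's reaction forwards and the trifluoromethyl member's backwards add up to an exchange, whose energy is the bromo member's reaction energy less the trifluoromethyl member's.

Between M06-2X/def2-TZVP and ωB97M-V/def2-TZVP the shifts in reaction energy are +3.1 kcal/mol for the trifluoromethyl member, +2.7 kcal/mol for the bromo member; that takes the difference from -1.4 kcal/mol to -1.8 kcal/mol: a change of 0.4 kcal/mol.

Within the class (329 counted pairs from 247 reactions), signs aside, the median is 2.7 kcal/mol for a reaction energy's shift and 0.2 kcal/mol for a difference's change, and 0.3 kcal/mol bounds the change in eight pairs out of ten; 245 pairs can be ranked at M06-2X/def2-TZVP, and at ωB97M-V/def2-TZVP the ranking is unchanged in 231, reversed in none and lost, as too close, in 14; this pair is one of the pairs counted for the class.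

For one more pair from the class, no correction is applied: the difference at M06-2X/def2-TZVP is taken over at ωB97M-V/def2-TZVP, and eight times out of ten that misses by 0.3 kcal/mol or less; the ranking is kept in 231 of 245 ranked pairs; a difference changes by 0.2 kcal/mol in the median, a reaction energy on its own shifts by 2.7 kcal/mol: at least twice as much; what is measured is the change of level, not the error of either level.

For this pair the rule is off by 0.4 kcal/mol, a miss outside the 0.3 kcal/mol that covers eight pairs in ten; the ranking is the same both times: the bromo member lies lower at M06-2X/def2-TZVP and at ωB97M-V/def2-TZVP.

How often such an estimate holds was counted on some computed cases of the class; for further cases it may hold less often.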